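`C1CC1[C@@H:9]([O:2][CH:1]=[CH2:6])[CH:7]=[CH2:8]`

Two bonds carry this step: C6-C8 forms and O2-C9 breaks. The starting molecule `C1CC1[C@@H:9]([O:2][CH:1]=[CH2:6])[CH:7]=[CH2:8]` holds a vinyl ether oxygen O2 on the carbon C9, which also bears a cyclopropyl ring and the vinyl group made of C7 and C8. In the product `C1CC1/[CH:9]=[CH:7]/[CH2:8][CH2:6][CH:1]=[O:2]` the atoms C1 and O2 make up an aldehyde. C1-O2 rises to a double bond and C9-C7 rises to a double bond, while C6-C1 drops to a single bond and C7-C8 drops to a single bond. At the saddle point the reacting atoms form a ring of six atoms, a chair.

How high is that saddle point, and what is meant by its height? One convention has to be fixed at the outset: what follows is electronic energy at ωB97M-V/def2-TZVP on geometries from B3LYP-D3(BJ)/def2-SVP in the gas phase wherever nothing else is named, with each barrier counted from the reactant at its lowest located minimum.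

Under that convention the climb comes out as a barrier of 30.2 kcal/mol in electronic energy above the reactant at its lowest located minimum at ωB97M-V/def2-TZVP//B3LYP-D3(BJ)/def2-SVP in the gas phase.

What happens when the vibrations at rest are counted in? The calculation finds that going from electronic energy to electronic energy with zero-point energy at B3LYP-D3(BJ)/def2-SVP in the gas phase lowers the barrier, counted from the reactant at its lowest located minimum, by 1.4 kcal/mol. The saddle point then stands at a barrier of 28.8 kcal/mol in electronic energy with zero-point energy above the reactant at its lowest located minimum at ωB97M-V/def2-TZVP//B3LYP-D3(BJ)/def2-SVP in the gas phase.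

What does the thermal part do? Here going from electronic energy to enthalpy at B3LYP-D3(BJ)/def2-SVP in the gas phase lowers the barrier, counted from the reactant at its lowest located minimum, by 1.8 kcal/mol. The corresponding height is a barrier of 28.5 kcal/mol in enthalpy above the reactant at its lowest located minimum at ωB97M-V/def2-TZVP//B3LYP-D3(BJ)/def2-SVP in the gas phase.

And with the entropy term included? At this stage going from electronic energy to free energy (harmonic, 1 atm) at B3LYP-D3(BJ)/def2-SVP in the gas phase moves the barrier, counted from the reactant at its lowest located minimum, by 0.8 kcal/mol, which counts as about the same. The result is a barrier of 29.5 kcal/mol in free energy (harmonic, 1 atm) above the reactant at its lowest located minimum at ωB97M-V/def2-TZVP//B3LYP-D3(BJ)/def2-SVP in the gas phase.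

Does the handling of soft vibrations matter? In the treatment after Grimme the entropy of every vibration is placed between that of a harmonic oscillator and that of a free rotor, closer to the rotor the softer the vibration, while zero-point energy and enthalpy stay harmonic. With it the computed height is a barrier of 29.3 kcal/mol in free energy (low modes after Grimme, 1 atm) above the reactant at its lowest located minimum at ωB97M-V/def2-TZVP//B3LYP-D3(BJ)/def2-SVP in the gas phase.

From where is the climb counted? The lowest minimum of the reactant is one starting point, and the minimum in which the path from the saddle point ends on the reactant side is another. For that second starting point the calculation gives a barrier of 29.5 kcal/mol in electronic energy above the minimum at the reactant end of the path at ωB97M-V/def2-TZVP//B3LYP-D3(BJ)/def2-SVP in the gas phase.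

What remains is the standard state. With the harmonic treatment kept, the step has a barrier of 29.5 kcal/mol in free energy (harmonic, 1 M) above the reactant at its lowest located minimum at ωB97M-V/def2-TZVP//B3LYP-D3(BJ)/def2-SVP in the gas phase.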